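The reaction is `C[CH:2]=[CH2:9].N[CH2:6][NH:5]O>>C[CH2:2][CH3:9].N/[CH:6]=[N:5]/O`. On the alkene, a methyl group stands on C2 and C9 is an unsubstituted methylene end. On the second molecule, an amino group and two hydrogens, H6 among them, stand on C6, while a hydroxyl group and H5 stand on N5.

The steps classed with this one are steps that start from two molecules, taken from a public data set and computed anew; they share one pattern of bonds with it: two carbon-hydrogen bonds form, a carbon-hydrogen bond breaks, a hydrogen-nitrogen bond breaks, a carbon-nitrogen single bond becomes a double bond and a carbon-carbon double bond becomes a single bond. In the steps of one class the same bonds change and the same ones share an atom; the members have at most 10 non-hydrogen atoms.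

What are the two molecules? The alkene is propene, with its double bond between C2 and C9. The second molecule is an open chain of four non-hydrogen atoms joined by single bonds: the amino nitrogen, C6, N5 and the hydroxyl oxygen.

Which bonds change? H6-C6 breaks and C2-H6 forms. H5-N5 breaks and C9-H5 forms. C6-N5 rises to a double bond and C2-C9 drops to a single bond. At the saddle point the reacting atoms form a ring of six atoms.

What is new in the products? The alkene has become propane: C2 now bears the methyl group and two hydrogens, and C9 bears three hydrogens. In the second product, C6 now bears the amino group and one hydrogen, and N5 bears the hydroxyl group and no hydrogen.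

Barriers from the separated molecules, in electronic energy, in the gas phase, on geometries optimised at B3LYP-D3(BJ)/def2-SVP. -5.5 kcal/mol: by so much this step's barrier moves from B3LYP/def2-SVP, 38.5 kcal/mol, to B3LYP-D3(BJ)/def2-SVP, 33.0 kcal/mol. Over 62 steps of the class, computed alike, that change has a median of -5.6 kcal/mol; its middle eight tenths run from -6.9 kcal/mol to -4.6 kcal/mol: this step lies inside that span. Add the class's median to a barrier at B3LYP/def2-SVP: in eight of ten or more of these steps the sum lay within 1.3 kcal/mol of the barrier at B3LYP-D3(BJ)/def2-SVP; on a next step of the class allow for as much. With nothing added this step's barriers at B3LYP/def2-SVP and at B3LYP-D3(BJ)/def2-SVP lie 5.5 kcal/mol apart; once the median is added the distance is 0.1 kcal/mol (the sum: 32.9 kcal/mol): within the allowance. This step belongs to the 62 steps counted.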